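`Cl[C:4]([CH:1]=[CH2:7])=[CH2:2].O=C/[CH:9]=[CH:8]/C(F)(F)F`

Question: for the addition of the chlorinated four-carbon partner to the trifluoromethyl enal, how high is the barrier, how long are the two forming bonds at the transition state, and where along the path does that transition state lie?

The forecaster thought at once of a ring closure in a single transition state. It reasoned that the aldehyde group and the trifluoromethyl group both pull electron density out of the enal's double bond, so that the chlorinated partner should act as the nucleophile. The forecaster argued that the chlorine on C4 should make the neighbouring end, C2, the more nucleophilic terminus. To the forecaster, C8 was the more electrophilic carbon of the enal, so C2-C8 was expected to be the shorter of the two forming bonds. The forecaster assumed that the size of the trifluoromethyl group on C8 would partly offset this, and it reasoned that the two lengths should therefore stay rather close to one another. For the barrier, the forecaster judged that the pull of the two groups would keep it moderate, while the trifluoromethyl group and the turning of the four-carbon partner into its reactive shape were expected to add to it. The forecaster also thought that the exo, s-cis arrangement would cost something. The transition state was expected to be central.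

Now the structures and the calculation. The reaction is `Cl[C:4]([CH:1]=[CH2:7])=[CH2:2].O=C/[CH:9]=[CH:8]/C(F)(F)F>>O=C[C@@H:9]1[CH2:7][CH:1]=[C:4](Cl)[CH2:2][C@H:8]1C(F)(F)F`, and partner A is `[CH2:7]=[CH:1][C:4](=[CH2:2])Cl`, which bears C1, C2, C4 and C7, and partner B is `O=C/[CH:9]=[CH:8]/C(F)(F)F`, which bears C8 and C9. As drawn, C7-C9 and C2-C8 are the new bonds, so a six-membered carbon ring closes. C7-C1, C4-C2 and C9-C8 each drop to a single bond, while C1-C4 rises to a double bond. At the transition state the reacting atoms form a ring of six atoms, in the exo shape, with the aldehyde's carbonyl group s-cis to the C9-C8 double bond.

The geometry comes next. The optimised saddle point has C2-C8 at 2.09 Å at the transition state. On this bond, the forecast of 2.22 Å for C2-C8 was 0.13 Å too long, which counts as a hit. The other contact is found as C7-C9 at 2.56 Å. The forecast of 2.40 Å for C7-C9 was 0.16 Å too short. The two lengths thus lie further apart than the forecaster expected. The vibration that carries the system over the saddle point is a single imaginary frequency of 391i cm-1, and within it C2-C8 makes up 73% of the stretching of the two forming bonds in the imaginary mode.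

How far have the bonds come at that point? A word on the measure is needed here: the bond orders are of Wiberg's kind, in the IAO basis and the charges are IAO charges, at B3LYP-D3(BJ)/def2-SVP. By this measure C2-C8 has made 44% of its change in bond order at the transition state, and C7-C9 has made 22% of its change in bond order. For the pair, the two forming bonds have made 33% of their change in bond order on average. As to the place of the saddle point on the path, the blind forecast that the transition state would be central does not hold: the saddle point is early.

The energy remains. The convention is this: barriers are counted from the separated molecules; unless something else is named they are given in electronic energy, in the gas phase, at M06-2X/def2-TZVP//B3LYP-D3(BJ)/def2-SVP. The overall change from the two partners to the ring is a reaction energy in electronic energy between the separate, relaxed molecules of the two sides at M06-2X/def2-TZVP//B3LYP-D3(BJ)/def2-SVP in the gas phase that comes to -48.8 kcal/mol. The medium was also varied: going from the gas phase to the SMD (solvation model based on density) continuum model of toluene at B3LYP-D3(BJ)/def2-SVP, in electronic energy, moves the barrier, counted from the separated molecules, by 0.5 kcal/mol, which counts as about the same. The climb itself comes out as a barrier in electronic energy above the separated molecules at M06-2X/def2-TZVP//B3LYP-D3(BJ)/def2-SVP in the gas phase that comes to 13.6 kcal/mol. Against that value, the blind forecast of 20.5 kcal/mol for the barrier in electronic energy above the separated molecules at M06-2X/def2-TZVP//B3LYP-D3(BJ)/def2-SVP in the gas phase was 6.9 kcal/mol too high.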